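How far along its path does the saddle point of this step lie, and where does that stand among the steps of its own class?

Let us start at the reactant end of the path, before any bond has started to change, and take the reaction as drawn: `c1ccc(Cc2cn[c:8]([N:1]=[N+:9]=[N-:6])[n:2]c2)cc1>>c1ccc(Cc2cn[c:8]3[n:1][n:9][n:6][n:2]3c2)cc1`. The step drawn here, read from left to right, is an azide-tetrazole ring closure.

Look at the left-hand structure. The reactant is a pyrimidine ring, six ring atoms with two nitrogens among them, and it carries two substituents. One is a benzyl group, a methylene carbon joined to a phenyl ring. The other is the azide group, a chain of three nitrogens. This chain is attached to the ring carbon C8 through N1. N9 stands in the middle of the chain with a formal positive charge, and N6 is its free end with a formal negative charge.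

C8 sits between two ring nitrogens. One of them is N2, and the other carries no label and has no bond on the list of changes. The benzyl group stands on the ring carbon opposite C8, and the two ring carbons beside it each carry a hydrogen. N2 has two neighbours in the reactant: C8 and one of those two ring carbons. It bears no substituent, and N6 bears none either.

Now follow the atoms to the right-hand side. The free end of the chain bends back to the ring nitrogen next to C8, and N2-N6 forms as the new bond. That is the one bond that forms, and as drawn none breaks. No atom comes or goes, so reactant and product are isomers.

The new ring runs through C8, N1, N9, N6 and N2. It is five-membered, with four nitrogens and one carbon, and it shares C8 and N2 with the six-membered ring. N2 now has three ring neighbours, and the product is drawn with no formal charges. In the azide, C8-N1 is drawn as a single link and N9-N6 as a double bond. In the product, both are bonds of the new ring. The benzyl group stands on the same ring carbon in the product, `c1ccc(Cc2cnc3nnnn3c2)cc1`.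

At B3LYP-D3(BJ)/def2-SVP in the gas phase: electronic energies, counted from the minimum at the reactant end of the path; a bond's progress is the share made of its change in Wiberg bond order between the path's two ends. The barrier comes to 24.5 kcal/mol, the reaction energy to +5.2 kcal/mol. At the saddle point N2-N6 measures 1.94 Å (bond order 0.47). The forming bond has come 38% of its way at the saddle point; the 382 steps of its class computed alike show a median of 36%, eight of ten between 23% and 39%: this step lies at the upper edge of that span, within a point of its end. Up to a reaction energy of +0.9 kcal/mol, their median, these steps make up the half with the lower reaction energies, with saddle points at a median of 25%; the other half at 38%: in this class the bonds have come less far at the saddle points of the steps with the lower reaction energies; this step is of the half with the higher reaction energies. Three classes, computed alike and ordered by their median reaction energies, each with that median and, behind it, the median of how far the bonds have come at its saddle points: 258 steps of the kind a 1,3-dipolar cycloaddition of an azomethine ylide to an alkene: -43.0 kcal/mol, 27%; 43 steps of the kind a 4 pi electrocyclic ring closure of a pentadienyl cation: -19.5 kcal/mol, 29%; this step's own class, 382 steps: +0.9 kcal/mol, 36%. In this step's class the bonds have come within 13 points of the class's median in eight of ten or more of the steps: so much to allow for on a next step of the class; less far the lower that next step's reaction energy. At the more reliable ωB97M-V/def2-TZVP the median reaction energy for this step's class would be about -5 kcal/mol in place of +0.9 kcal/mol, so over half of the steps counted for it are downhill, not uphill.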